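On seeing `c12c(n([n:3](c1ccc(Cl)c2)[CH2:6])Cc1ccc(c(Cl)c1)Cl)=O.C([CH:1]=[CH2:5])#N>>[CH:1](C#N)[CH2:5][CH2:6][n:3]1c2c(c(n1Cc1ccc(c(Cl)c1)Cl)=O)cc(Cl)cc2` the forecaster thought of a carbon radical adding to an alkene. The change drawn is an attack of a carbon radical on an alkene with an acceptor group.

Which bonds change? As drawn, C6 is the methylene carbon on the ring nitrogen N3, and C5 is the terminal carbon of the acrylonitrile. C6-C5 forms. C5-C1 becomes single. In the product C1, which bears the cyano group, carries the radical.

How easy should the attack be? The forecaster reasoned that the lone pair on N3 would give the radical at C6 some donor character. It expected the ring and the carbonyl to pull on that lone pair and temper the effect. The acrylonitrile was expected to act as an electron-poor acceptor, so charge transfer from the radical should help at the transition state. Attack at the unsubstituted terminal carbon should add little cost.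

The forecaster assumed that dispersion and dipole contacts would hold the two partners together beforehand. It reasoned that some of this binding must be given up at the saddle point. Tightening the soft modes should add a free-energy penalty. The entropy cost should be smaller than for separated partners.

How far apart should the reacting carbons stand at the transition state? The forecaster reasoned that a new sigma bond in place of a pi bond should make the step clearly exothermic. It also expected the new radical to be delocalised into the nitrile. From this it expected an early transition state and therefore a long forming bond.

What does the calculation give? The source of the energies and geometries is a neural network potential named OrbMol v2. Barriers start from the partners' complex, in gas-phase free energy (low modes after Grimme, 1 atm and 298 K).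

How large is the barrier? The addition faces an 8.4 kcal/mol barrier. The blind guess of 7.5 kcal/mol for the barrier ended up 0.9 kcal/mol too low. The barrier starts from a single conformer and arrangement of the partners, and a lower one may exist.

What is the energy balance of the step? The two sides differ by a reaction energy of -18.1 kcal/mol, between the minima at either end.

What happens to the bonds next to the new one? The alkene bond has C5-C1 measuring 1.33 Å at the start of the path, C5-C1 measuring 1.36 Å at the transition state and C5-C1 measuring 1.49 Å at the end of the path. The bond from the ring nitrogen to the methylene carbon has an N3-C6 length of 1.36 Å at the reactant end of the path, N3-C6 measuring 1.36 Å at the transition state and N3-C6 measuring 1.46 Å in the path's last minimum.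

How long is the new bond? The optimised structures show C6-C5 of length 1.54 Å at the path's product end. They also show a C6-C5 separation of 2.26 Å at the saddle point. The guess of 2.31 Å for C6-C5 proved 0.05 Å too long. The potential was built to copy ωB97M-V with def2-TZVPD.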